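The reacting atoms of `O[N:9]=[CH2:3].CN(C)[NH:5][CH3:6]>>CN(C)[NH:5][CH2:3][N:9](O)[CH3:6]` form a ring of four atoms at the saddle point, running C3, N5, C6, N9. In this step two carbon-nitrogen bonds form, a carbon-nitrogen bond breaks and a carbon-nitrogen double bond becomes a single bond; the steps of its class, steps that start from two molecules, taken from a public data set and computed anew, all share this pattern of bonds between the same elements. The class takes in which changing bonds share an atom and leaves out all else in a structure; in size the members go up to 10 non-hydrogen atoms. One reactant, `[CH2:3]=[N:9]O`, is the oxime of formaldehyde: C3 is a methylene end with two hydrogens, double-bonded to N9, and N9 carries a hydroxyl group as its one other neighbour. The other reactant, `[CH3:6][NH:5]N(C)C`, is a trimethylhydrazine with two differently substituted nitrogens: one bears two methyl groups, and N5, bonded to it, bears one hydrogen and the methyl carbon C6. C6 has three hydrogens, and N5 is its one neighbour apart from these. Both reactants are open chains and carry no formal charge. At the methyl group, C6-N5 breaks and C6-N9 forms, and the methyl group of N5 becomes a methyl group of N9. In the same step C3-N5 forms and C3-N9 drops to a single bond. The product, `[CH3:6][N:9](O)[CH2:3][NH:5]N(C)C`, is an open chain with C3 as a methylene link between N5 and N9: N5 now bears C3, its hydrogen and the dimethylated nitrogen, and N9 bears C3, C6 and the hydroxyl group. The two barriers are taken from the separated molecules; one level serves throughout, B3LYP-D3(BJ)/def2-SVP, for geometries and harmonic frequencies too; free energies are for ideal gases at 1 atm each, 298.15 K; in this class two molecules meet at the saddle point. To reach a free energy of activation the electronic barrier is corrected for zero-point energy, for thermal enthalpy and, through minus the temperature times its change, for entropy. In free energy the barrier of this step reads 79.0 kcal/mol, in electronic energy 66.9 kcal/mol: they differ by the correction, +12.1 kcal/mol. By itself the entropy term is +12.3 kcal/mol: two molecules that moved freely are one unit at the saddle point, and that motion is now vibration. In the 102 steps counted for this class the median correction is +13.9 kcal/mol, four in five from +12.0 kcal/mol to +15.1 kcal/mol; this step's correction lies inside that range. An estimate for a further step of the class: its electronic barrier and 13.9 kcal/mol on top, give or take 1.9 kcal/mol; at least four counted steps in five bear that out. The rule's answer for this step is 80.8 kcal/mol, the calculated barrier 79.0 kcal/mol; they part by 1.8 kcal/mol: inside the margin.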